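Read as drawn, `FC(F)(F)[C:6]([CH2:8][CH2:7][C:9](c1ccccc1)=[CH2:1])=[CH2:4]>>FC(F)(F)[C:6](=[CH2:8])[CH2:4][CH2:1][C:9](c1ccccc1)=[CH2:7]` has a phenyl group on C9 and a trifluoromethyl group on C6, and each of these two carbons carries a double bond to a methylene end, C9 to C1 and C6 to C4. Two methylene groups, C7 and C8, link C9 to C6. Going from left to right, C1-C4 forms and C7-C8 breaks. C9-C7 and C8-C6 each rise to a double bond, while C1-C9 and C6-C4 each drop to a single bond. Both sides of the arrow are the same molecule, `C=C(CCC(=C)C(F)(F)F)c1ccccc1`, with the labels in different places. The step drawn here, read from left to right, is a Cope rearrangement.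

At the saddle point the six reacting atoms form a ring with a boat shape. That saddle point and the minima on both sides were optimised at B3LYP-D3(BJ)/def2-SVP, in the gas phase; every other level discussed here is a single point on those geometries. Two questions are open. How high is the barrier at each level, and what reaction energy does each level give for a step that returns the same molecule?

Barriers are counted from the reactant at its lowest located minimum; unless something else is named they are given in electronic energy, in the gas phase, at B3LYP-D3(BJ)/def2-SVP. The step has a barrier in electronic energy above the reactant at its lowest located minimum at B3LYP-D3(BJ)/def2-SVP in the gas phase that comes to 38.6 kcal/mol. Between its two sides stands a reaction energy in electronic energy between the separate, relaxed molecules of the two sides at B3LYP-D3(BJ)/def2-SVP in the gas phase that comes to 0.0 kcal/mol.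

Two of the single-point levels keep the functional of the geometry's level and change only the basis set. What do the barrier and the reaction energy come to there? The first of these levels assigns the step a barrier in electronic energy above the reactant at its lowest located minimum at B3LYP-D3(BJ)/6-31G(d)//B3LYP-D3(BJ)/def2-SVP in the gas phase that comes to 38.3 kcal/mol. Beside it stands a reaction energy in electronic energy between the separate, relaxed molecules of the two sides at B3LYP-D3(BJ)/6-31G(d)//B3LYP-D3(BJ)/def2-SVP in the gas phase that comes to 0.0 kcal/mol. Going from B3LYP-D3(BJ)/def2-SVP to B3LYP-D3(BJ)/6-31G(d)//B3LYP-D3(BJ)/def2-SVP, in electronic energy in the gas phase, moves the barrier, counted from the reactant at its lowest located minimum, by 0.4 kcal/mol, which counts as about the same. The second assigns the step a barrier in electronic energy above the reactant at its lowest located minimum at B3LYP-D3(BJ)/def2-TZVP//B3LYP-D3(BJ)/def2-SVP in the gas phase that comes to 38.4 kcal/mol. Beside it stands a reaction energy in electronic energy between the separate, relaxed molecules of the two sides at B3LYP-D3(BJ)/def2-TZVP//B3LYP-D3(BJ)/def2-SVP in the gas phase that comes to 0.0 kcal/mol. Going from B3LYP-D3(BJ)/def2-SVP to B3LYP-D3(BJ)/def2-TZVP//B3LYP-D3(BJ)/def2-SVP, in electronic energy in the gas phase, moves the barrier, counted from the reactant at its lowest located minimum, by 0.2 kcal/mol, which counts as about the same.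

The remaining two levels change functional and basis set in one move, on the same geometries. The first of them assigns the step a barrier in electronic energy above the reactant at its lowest located minimum at M06-2X/6-311+G(d,p)//B3LYP-D3(BJ)/def2-SVP in the gas phase that comes to 42.7 kcal/mol. Its two sides are given a reaction energy in electronic energy between the separate, relaxed molecules of the two sides at M06-2X/6-311+G(d,p)//B3LYP-D3(BJ)/def2-SVP in the gas phase that comes to 0.0 kcal/mol. Going from B3LYP-D3(BJ)/def2-SVP to M06-2X/6-311+G(d,p)//B3LYP-D3(BJ)/def2-SVP, in electronic energy in the gas phase, raises the barrier, counted from the reactant at its lowest located minimum, by 4.1 kcal/mol. The second assigns the step a barrier in electronic energy above the reactant at its lowest located minimum at ωB97X-D/def2-TZVP//B3LYP-D3(BJ)/def2-SVP in the gas phase that comes to 45.3 kcal/mol. Its two sides are given a reaction energy in electronic energy between the separate, relaxed molecules of the two sides at ωB97X-D/def2-TZVP//B3LYP-D3(BJ)/def2-SVP in the gas phase that comes to 0.0 kcal/mol. Going from B3LYP-D3(BJ)/def2-SVP to ωB97X-D/def2-TZVP//B3LYP-D3(BJ)/def2-SVP, in electronic energy in the gas phase, raises the barrier, counted from the reactant at its lowest located minimum, by 6.7 kcal/mol.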